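The bonds to be made and broken are read from the labels of `C=[C:3](C[O:2][C:4](=O)O)[O:6]O>>C=[C:3]1C[O:2]1.O=[C:4](O)[O:6]O`. This step is classed by the bonds that change in it: two carbon-oxygen bonds form and two carbon-oxygen bonds break; the other members are steps that start from one molecule, taken from two public data sets and computed anew, that share this pattern. Of a structure only the changing bonds, and which of them have an atom in common, decide on membership; 9 non-hydrogen atoms is the largest member's size.

The reactant `C=[C:3](C[O:2][C:4](=O)O)[O:6]O` is a carbonic acid half-ester that also holds a hydroperoxy group. C3 is an alkene carbon: it carries a terminal methylene through its double bond, the hydroperoxy group through O6, and a methylene carbon that links it to O2. O2 is the single-bonded ester oxygen of the carbonate unit, joined on its other side to C4, and C4 also bears a carbonyl oxygen and a hydroxyl group. C3-O6 breaks, which parts the hydroperoxy group from C3, and C4-O2 breaks, which parts the carbonate carbon from O2. At the saddle point the reacting atoms C3, O2, C4 and O6 form a ring of four atoms. Two molecules result. In `C=[C:3]1C[O:2]1`, a methyleneoxirane, the new bond C3-O2 closes a ring of three atoms, and C3 now bears O2 in place of O6. In `O=[C:4](O)[O:6]O`, the new bond C4-O6 places the hydroperoxy group on C4, beside the carbonyl oxygen and the hydroxyl group.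

The two barriers are taken from the minimum at the reactant end of the path; one level serves throughout, B3LYP-D3(BJ)/def2-SVP in the gas phase, for geometries and harmonic frequencies too; in this class one molecule passes through the saddle point. At absolute zero the vibrations still hold energy, the zero-point energy; its change up to the saddle point corrects the electronic barrier. This step's barrier: 91.2 kcal/mol in electronic energy, 86.7 kcal/mol with zero-point energy; the correction is -4.5 kcal/mol. 127 steps counted for the class: a median correction of -3.4 kcal/mol, four in five between -4.2 kcal/mol and -2.8 kcal/mol; this step's correction lies under that range. An estimate for a further step of the class: its electronic barrier with 3.4 kcal/mol taken off, give or take 0.8 kcal/mol; at least four counted steps in five bear that out. Checked on this step itself: 87.8 kcal/mol from the rule, 86.7 kcal/mol from the calculation, a distance of 1.1 kcal/mol, outside the margin.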